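Student: For `[CH2:5]=[S+:7][O-:3].C[C:2]#[C:9]c1cc(F)cc(F)c1>>C[C:2]1=[C:9](c2cc(F)cc(F)c2)[O:3][S:7][CH2:5]1`, how high is the barrier, and what does the transition state look like?

Tutor: Let us begin where a forecaster began, with nothing but the structures in view. The forecaster reasoned that the two ends of the dipole would be very different partners. C5 was expected to be a soft and strongly nucleophilic end. O3 was expected to be a hard end and a poorer partner for a carbon pi system. Turning to the alkyne, the forecaster judged that the difluorophenyl ring on C9 could delocalize any charge that built up there. C2 would have only its methyl group to offer. The forecaster concluded that the transition state should be asynchronous. C5-C2 was expected to be the advanced contact there, and O3-C9 was expected to stay long. Overall the forecaster expected a central transition state. On the height of the climb, the forecaster reasoned that bending the linear triple bond toward the ring geometry would be costly, and that this cost would show in the barrier.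

Now let us fix what the drawing itself tells us, and then ask the calculation. The step drawn here, read from left to right, is a 1,3-dipolar cycloaddition of a sulfine (a thiocarbonyl oxide) to an alkyne. Partner A is `[CH2:5]=[S+:7][O-:3]`, which bears O3, C5 and S7, and partner B is `C[C:2]#[C:9]c1cc(F)cc(F)c1`, which bears C2 and C9. In partner A, S7 stands between C5 and O3, with a formal positive charge on S7 and a formal negative charge on O3. In partner B, C2 bears the methyl group and C9 bears the difluorophenyl ring. On the right of the arrow, C5-C2 and O3-C9 are new bonds, and they close a five-membered ring made of C2, C9, O3, S7 and C5. C5-S7 drops to a single bond, and C2-C9 is drawn as a double bond in that ring.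

Let us take the shape of the path. The path runs in one stage. At its saddle point the optimised structure has a C5-C2 distance of 2.05 Å at the transition state. The forecast of 2.18 Å for C5-C2 came out 0.13 Å too long, which counts as a hit. The other contact of the ring comes with an O3-C9 distance of 2.55 Å. The forecast of 2.45 Å for O3-C9 came out 0.10 Å too short, which counts as a hit. For comparison, the finished ring has a C5-C2 distance of 1.51 Å at the product end of the path and an O3-C9 distance of 1.37 Å.

Now for the height you asked about. The level is ωB97M-V/def2-TZVP//B3LYP-D3(BJ)/def2-SVP in the gas phase and the energies are given in electronic energy, unless something else is named; a barrier is counted from the complex of the two partners. With the saddle point and the minima on both sides kept as optimised at B3LYP-D3(BJ)/def2-SVP, the barrier in electronic energy above the complex of the two partners in the gas phase comes to 20.1 kcal/mol at B3LYP-D3(BJ)/def2-SVP, 20.9 kcal/mol at B3LYP/6-31G(d), 21.9 kcal/mol at PBE0-D3(BJ)/def2-TZVP, 24.5 kcal/mol at ωB97X-D/def2-SVP and 27.4 kcal/mol at ωB97M-V/def2-TZVP. The blind forecast of 18.0 kcal/mol for the barrier in electronic energy above the complex of the two partners at ωB97M-V/def2-TZVP//B3LYP-D3(BJ)/def2-SVP in the gas phase came out 9.4 kcal/mol too low. Once over the top, the path ends in the ring, with a reaction energy in electronic energy between the minima at the two ends of the path at ωB97M-V/def2-TZVP//B3LYP-D3(BJ)/def2-SVP in the gas phase that comes to -45.5 kcal/mol. You may also ask about a surrounding medium. Going from the gas phase to the SMD (solvation model based on density) continuum model of acetonitrile at B3LYP-D3(BJ)/def2-SVP, in electronic energy, moves the barrier, counted from the complex of the two partners, by 0.7 kcal/mol, which counts as about the same.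

What remains is your second question, the look of the transition state. By bond order is meant the Wiberg bond order in the IAO basis, by charge the IAO charge, at B3LYP-D3(BJ)/def2-SVP. On the orbital side, the gap from the HOMO of partner A to the LUMO of partner B at B3LYP-D3(BJ)/def2-SVP, 6.0 eV, is larger than the gap from the HOMO of partner B to the LUMO of partner A at B3LYP-D3(BJ)/def2-SVP, 4.3 eV. Across the pair, partner B has given up 0.06 e of charge at the transition state. Now the bonds themselves. The two new contacts carry a bond order of 0.42 for C5-C2 at the transition state and a bond order of 0.18 for O3-C9. The bonds already present among the reacting atoms carry a bond order of 1.33 for C5-S7, a bond order of 2.37 for C2-C9 and a bond order of 1.21 for S7-O3. Expressed as progress, C5-C2 stands at 42% of its change in bond order, and O3-C9 stands at 17% of its change in bond order. The two forming bonds have made 29% of their change in bond order on average, with a synchronicity of 0.57 at the transition state. That brings us to where the transition state stands on the path. The blind forecast that the transition state would be central does not hold: the transition state is early.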